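`C[Si:4](C)(C)[N:6](c1ccoc1)[CH:7]=[O:1]`

Three groups sit on N6 in `C[Si:4](C)(C)[N:6](c1ccoc1)[CH:7]=[O:1]`: a trimethylsilyl group through Si4, a formyl group through C7, and a furan ring through one of its carbons. That ring has five atoms, four carbons and one oxygen. The ring carbon bonded to N6 has no direct bond to the ring oxygen. The reactant is a formamide whose nitrogen carries no hydrogen. On the other side stands `C[Si:4](C)(C)[O:1]/[CH:7]=[N:6]/c1ccoc1`, a silyl formimidate. As drawn, from left to right, this step is a 1,3-shift of a silyl group from nitrogen to oxygen. In the reactant, Si4 is bonded to N6, and O1 has C7 as its one neighbour, through a double bond. C7 bears one hydrogen, and N6-C7 is drawn as a single bond. On the product side, Si4-O1 is a new bond and Si4-N6 is gone, as Si4 passes from N6 to O1. N6-C7 rises to a double bond, and C7-O1 drops to a single bond. O1 has two neighbours in the product, Si4 and C7. N6 also has two neighbours there, C7 and the ring carbon. The product is drawn with O1 and the furan ring on opposite sides of the double bond. Each reaction energy is taken between the reactant and the product, each at its lowest located minimum; the comparison is of electronic energies in the gas phase; both levels are run on one set of geometries, from B3LYP-D3(BJ)/def2-SVP. This step's reaction energy reads -0.8 kcal/mol at B3LYP/def2-SVP and 2.3 kcal/mol at B3LYP-D3(BJ)/def2-SVP; the shift is +3.1 kcal/mol; the reaction energy's sign turns between the two levels. Over 198 counted steps of this class, the median shift is +1.9 kcal/mol and eight of ten fall between +1.0 kcal/mol and +3.6 kcal/mol; among those counted, this step lies inside that span. With a further step of this class in hand, its reaction energy at B3LYP/def2-SVP plus 1.9 kcal/mol stands for the one at B3LYP-D3(BJ)/def2-SVP, allowing 1.7 kcal/mol, as far as that span reaches from the median; such a margin covers the move from one level to the other and says nothing of the error left at the second. Applied to this step, the rule turns -0.8 kcal/mol into 1.1 kcal/mol (plus 1.9 kcal/mol); the value computed at B3LYP-D3(BJ)/def2-SVP is 2.3 kcal/mol, a gap of 1.2 kcal/mol, inside the margin.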